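On seeing `C/[C:4](=[CH:5]/[C:3](c1ccc([N+](=O)[O-])cc1)=[O:6])[O:2][SiH3:8]>>C[C:4](/[CH:5]=[C:3](/c1ccc([N+](=O)[O-])cc1)[O:6][SiH3:8])=[O:2]`, the forecaster pictured silicon bridging O2 and O6 in one cyclic transition state.

Start with what the drawing shows. On the left, the silyl group sits on O2, and O2 is joined to C4, the carbon that carries the methyl group. C4 is double-bonded to C5, and C5 is joined to C3. C3 carries the ketone oxygen O6 and a benzene ring with a nitro group opposite the point of attachment. On the right, the silyl group sits on O6. O6-Si8 forms and O2-Si8 breaks. In the chain between the two oxygens, C4-O2 rises to a double bond, C5-C4 drops to a single bond, C3-C5 rises to a double bond and O6-C3 drops to a single bond. The ring and the methyl group stay as drawn.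

The step drawn here, read from left to right, is a 1,5-shift of a silyl group between the two oxygens of a silyl enol ether of a 1,3-dicarbonyl compound.

The forecaster thought silicon would accept a fifth neighbour readily. It assumed that the bare silyl group would offer little resistance. It also expected a small entropic penalty, since the reacting groups would already be held together. The forecaster inferred a figure for the barrier from these points.

The forecaster argued that the two ends of the path would differ. It reasoned that the ketone on the left would gain from conjugation with the ring, and that the nitro group would weaken O6 as a donor toward silicon. It expected the silyl enol ether to be the group conjugated with the ring on the right, and it thought this a somewhat poorer arrangement. The product should therefore lie a little uphill, which would nudge the transition state toward the product side. The forecaster reasoned that the cyclic, concerted shift would still keep the two sides close to balanced. It expected both bonds to silicon to be stretched past a normal single bond and to be close to equal, with the forming one slightly the longer. The forecaster concluded that the transition state would be central.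

Now to the calculation, which locates a saddle point with a single imaginary frequency of 261i cm-1.

Take the bond that is leaving. The reactant has an O2-Si8 distance of 1.73 Å at the reactant end of the path, and the optimised saddle point has an O2-Si8 distance of 1.89 Å at the transition state. The forecast of 1.95 Å for O2-Si8 was 0.06 Å too long, which counts as a hit.

On the receiving side, the product has an O6-Si8 distance of 1.73 Å at the product end of the path, and the saddle point has an O6-Si8 distance of 1.90 Å at the transition state. The forecast of 2.00 Å for O6-Si8 was 0.10 Å too long, which counts as a hit.

Lengths give only part of the view of this structure. The charges are IAO charges and the bond orders are of Wiberg's kind, in the IAO basis, at B3LYP-D3(BJ)/def2-SVP. Silicon is held between its two oxygens with a bond order of 0.47 for O6-Si8 at the transition state and a bond order of 0.48 for O2-Si8. Along the chain, the O2 side has a bond order of 1.40 for C4-O2 and a bond order of 1.34 for C5-C4. The O6 side of the same chain has a bond order of 1.35 for C3-C5 and a bond order of 1.37 for O6-C3.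

The three atoms around the moving group can be followed as well. The reactant has O2 with a charge of -0.52 e at the reactant end of the path, O6 with a charge of -0.45 e and Si8 with a charge of 0.87 e. The saddle point has O2 with a charge of -0.46 e at the transition state, O6 with a charge of -0.47 e and Si8 with a charge of 0.85 e.

How far have the two bonds to silicon come? O6-Si8 has made 60% of its change in bond order, and O2-Si8 has made 39% of its change in bond order. On average the two forming and breaking bonds stand at 50% of their change in bond order. The motion at the saddle point can be split the same way: of the stretching of the two forming and breaking bonds in the imaginary mode, O6-Si8 makes up 50%, and of the stretching of the two forming and breaking bonds in the imaginary mode, O2-Si8 makes up 50%. As to the look of the transition state, the blind forecast that the transition state would be central holds: the saddle point is central.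

That leaves the energies, and here barriers are counted from the minimum at the reactant end of the path; unless something else is named they are given in free energy (harmonic, 1 atm), in the gas phase, at ωB97M-V/def2-TZVP//B3LYP-D3(BJ)/def2-SVP. Across the step the calculation has a reaction energy in free energy (harmonic, 1 atm) between the minima at the two ends of the path at ωB97M-V/def2-TZVP//B3LYP-D3(BJ)/def2-SVP in the gas phase that comes to 0.9 kcal/mol.

For the climb itself, it arrives at a 6.1 kcal/mol barrier in free energy (harmonic, 1 atm) above the minimum at the reactant end of the path at ωB97M-V/def2-TZVP//B3LYP-D3(BJ)/def2-SVP in the gas phase. The blind forecast of 19.0 kcal/mol for the barrier in free energy (harmonic, 1 atm) above the minimum at the reactant end of the path at ωB97M-V/def2-TZVP//B3LYP-D3(BJ)/def2-SVP in the gas phase was 12.9 kcal/mol too high.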